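`N[C@H:9]([C:8]#[N:6])[CH2:4][OH:3]`

Start with the ring of six atoms in which every bond of this step changes at the saddle point: H3, O3, C4, C9, C8 and N6. You can trace it on the labelled reactant, `N[C@H:9]([C:8]#[N:6])[CH2:4][OH:3]`. The hydroxyl group holds H3 on O3, O3 is joined to the methylene carbon C4, C4 to C9, C9 to the cyano carbon C8, and C8 to N6.

What has to happen? O3-H3 breaks and N6-H3 forms, so the hydrogen passes from oxygen to the cyano nitrogen. C9-C4 breaks, and the molecule falls into two pieces. C4-O3 rises to a double bond in `C=O`. C9-C8 rises to a double bond and C8-N6 drops to a double bond in `[NH:6]=[C:8]=[CH:9]N`. The amino group on C9 takes no part in the ring.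

The saddle point and the minima on both sides of it were optimised at B3LYP-D3(BJ)/def2-SVP, and the other levels are single points on those geometries. Two questions are open for you. How high is the barrier? And what does a change of level do to that number?

Before any energy, the convention: what follows is electronic energy at B3LYP-D3(BJ)/def2-SVP in the gas phase wherever nothing else is named, with each barrier counted from the minimum at the reactant end of the path.

Take the shifts before the barriers. What does the dispersion term do here? The answer is that at B3LYP-D3(BJ)/def2-SVP, in electronic energy, the D3(BJ) dispersion term moves the barrier, counted from the minimum at the reactant end of the path, by 0.8 kcal/mol, which counts as about the same. And the step to a different level altogether? Here going from B3LYP-D3(BJ)/def2-SVP to ωB97M-V/def2-TZVP//B3LYP-D3(BJ)/def2-SVP, in electronic energy in the gas phase, raises the barrier, counted from the minimum at the reactant end of the path, by 9.6 kcal/mol.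

Now the barriers themselves, level by level: on the geometries optimised at B3LYP-D3(BJ)/def2-SVP, the saddle point's and those of the minima on both sides, the barrier in electronic energy above the minimum at the reactant end of the path in the gas phase comes to 43.8 kcal/mol at B3LYP-D3(BJ)/def2-SVP, 44.7 kcal/mol at B3LYP/def2-SVP and 53.5 kcal/mol at ωB97M-V/def2-TZVP.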